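`Fc1c(F)c(F)c([C:2]2=[CH:9][C@@H:1]3O[C@H:4]2[CH:7]=[CH:5]3)c(F)c1F`

The pentafluorophenyl group sits on C2, which is double-bonded to C9 and single-bonded to the bridgehead C4. The other bridgehead, C1, is bonded to C9, and one oxygen links C1 and C4. Each bridgehead also holds one end of a two-carbon bridge: C1 is bonded to C5, C4 is bonded to C7, and C5 and C7 share a double bond. The step as drawn is `Fc1c(F)c(F)c([C:2]2=[CH:9][C@@H:1]3O[C@H:4]2[CH:7]=[CH:5]3)c(F)c1F>>Fc1c(F)c(F)c(-[c:2]2[cH:9][cH:1]o[cH:4]2)c(F)c1F.[CH:5]#[CH:7]`. The step drawn here, read from left to right, is a retro-Diels-Alder loss of an alkyne from a 7-oxanorbornadiene to a furan. Two bonds break, C1-C5 and C4-C7. In the drawing, the double bond between C5 and C7 becomes the triple bond of `C#C`. The atoms C2, C9, C1, C4 and the oxygen stay in one ring, which is the ring of the furan `Fc1c(F)c(F)c(-c2ccoc2)c(F)c1F`.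

From the structures one would expect C1-C5 and C4-C7 to stretch through one pericyclic saddle point, so that the path would run in one stage. The forecaster reasoned that this saddle point should lie roughly midway between cage and fragments, since the breaking bonds would be long while the furan would not yet be flat. The forecaster argued that C1-C5 should run ahead of C4-C7. Stretching C1-C5 should spread density from C1 over C9 and C2, and the aryl ring on C2 should stabilise it. Stretching C4-C7 was thought to help less. The forecaster concluded that a cage with an oxygen bridge should cleave more easily than its hydrocarbon analogue, and that the fluorinated aryl group should lower the barrier slightly further.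

Barriers are counted from the minimum at the reactant end of the path; unless something else is named they are given in electronic energy, in the gas phase, at B3LYP-D3(BJ)/def2-SVP. Bond orders are Wiberg bond orders in the IAO basis and charges are IAO charges. Attention goes to the bridgeheads C1 and C4, where at 3% of the stretch of the path in which the bonds change the electronic energy at B3LYP-D3(BJ)/def2-SVP in the gas phase is 6.0 kcal/mol above the minimum at the reactant end of the path, with C1-C5 at 1.72 Å (bond order 0.89), C4-C7 at 1.61 Å (0.93). Where does the transition state lie? The transition state comes at 53% of the stretch of the path in which the bonds change. The saddle point carries a barrier in electronic energy above the minimum at the reactant end of the path at B3LYP-D3(BJ)/def2-SVP in the gas phase that comes to 36.6 kcal/mol. Beside it stands a barrier in electronic energy above the minimum at the reactant end of the path at ωB97M-V/def2-TZVP//B3LYP-D3(BJ)/def2-SVP in the gas phase that comes to 41.5 kcal/mol. For the height of the saddle, the blind forecast of 31.0 kcal/mol for the barrier in electronic energy above the minimum at the reactant end of the path at B3LYP-D3(BJ)/def2-SVP in the gas phase was 5.6 kcal/mol too low. The blind forecast that the transition state would be central holds: judged by how far the bond changes have come, the transition state is central.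

Do C1-C5 and C4-C7 change together or one after the other? C1-C5 is half changed at 44% of the stretch of the path in which the bonds change, and C4-C7 is half changed at 50% of that stretch. The blind forecast that C1-C5 would change before C4-C7 along the path has the numbers leaning in its favour: they put C1-C5 ahead, though not by enough on every measure for a firm call. Regarding the shape of the path, the forecast that the path would run in one stage holds: along the path the bonds change in one stage. Back at C1 and C4, at 75% of the stretch of the path in which the bonds change the electronic energy at B3LYP-D3(BJ)/def2-SVP in the gas phase is 30.9 kcal/mol above the minimum at the reactant end of the path, with C1-C5 at 2.43 Å (bond order 0.14), C4-C7 at 2.29 Å (0.18). The point at 75% of that stretch is not the path's end: its energy stands 19.2 kcal/mol above the minimum at the product end of the path. The calculation gives a reaction energy of 11.7 kcal/mol in electronic energy between the minima at the two ends of the path at B3LYP-D3(BJ)/def2-SVP in the gas phase.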